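Start with the ring of atoms in which the bonds change, and let me put the reaction up for you: `[CH:7]#[N+:6][O-:1].COC(=O)[C:5]#[C:8]C(C)(C)C>>COC(=O)[c:5]1[cH:7][n:6][o:1][c:8]1C(C)(C)C`. As drawn, from left to right, this step is a 1,3-dipolar cycloaddition of a nitrile oxide to an alkyne.

What do you have on the left? Take the nitrile oxide, `[CH:7]#[N+:6][O-:1]`, and walk along it atom by atom. C7 carries one hydrogen and is joined to N6 by a triple bond. N6 stands in the middle and bears the formal positive charge. O1 stands at the other end, joined to N6 by a single bond, and bears the formal negative charge.

Now the alkyne, `COC(=O)[C:5]#[C:8]C(C)(C)C`. C5 and C8 are joined by the triple bond, and each of them carries one group. What sits on C5? A methyl ester group, attached through its carbonyl carbon. And on C8? A tert-butyl group, whose central carbon carries three methyl groups and is attached directly to C8. Neither alkyne carbon bears a hydrogen, and C7 is the one reacting carbon that does.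

Which bonds are new? You can count two of them by comparing the two sides of the arrow. C7-C5 forms, joining the hydrogen-bearing carbon of the nitrile oxide to the alkyne carbon with the ester group. O1-C8 forms, joining the oxygen to the alkyne carbon with the tert-butyl group. Does anything break? As drawn, nothing does: N6-O1, C7-N6 and C5-C8 all remain links between the same pairs of atoms.

Put those five atoms in sequence and you have the reacting core. At the saddle point, C7, N6, O1, C8 and C5 form a ring of five atoms, with C7-C5 and O1-C8 as its two forming links.

Then read the product, `COC(=O)[c:5]1[cH:7][n:6][o:1][c:8]1C(C)(C)C`. Go round its ring from C5 to C7, on to N6 and O1, then to C8 and back to C5. C5 still bears the ester group, C7 still bears its hydrogen, and C8 still bears the tert-butyl group. The two groups now stand on neighbouring ring carbons, and the formal charges on N6 and O1 are gone from the drawing.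

Counted from the complex of the two partners, the energies are electronic, at B3LYP-D3(BJ)/def2-SVP in the gas phase; how far a bond has come is measured by the share made of its change in Wiberg bond order from end to end of the path. The step has a barrier of 17.8 kcal/mol and a reaction energy of -78.6 kcal/mol. The saddle point in numbers: C7-C5 2.22 Å (bond order 0.25) and O1-C8 2.50 Å (bond order 0.16). There the two forming bonds have come 17% of their way on the mean; in its class, 118 steps computed alike, the median is 18% and eight of ten lie between 16% and 20%: this step lies at the lower edge of that span, within a point of its end. Of these steps the half with a reaction energy of -76.2 kcal/mol or under has its saddle points at a median of 17%, the other half at 19%: in this class the bonds have come less far at the saddle points of the more downhill steps; this step is of the more downhill half. Beside two other classes computed alike, from the most downhill on, each with its median reaction energy and the median of how far the bonds have come at its saddle points: this step's class, 118 steps: -76.2 kcal/mol, 18%; a hetero-Diels-Alder reaction of a heterodiene with an alkene, 165 steps: -29.0 kcal/mol, 35%; an ester pyrolysis (syn elimination of an acid from a carboxylic or carbonic ester), 54 steps: +9.6 kcal/mol, 53%. In this step's class the bonds have come within 2 points of the class's median in eight of ten or more of the steps: so much to allow for on a next step of the class; less far the more downhill that next step is.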